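Groups at the reacting atoms, straight off the drawing: `C/[N+:8]([CH2-:7])=[CH:5]\C#N.CCO[C:9]#[CH:3]>>CCO[C:9]1=[CH:3][C@H:5](C#N)[N:8](C)[CH2:7]1`. The step drawn here, read from left to right, is a 1,3-dipolar cycloaddition of an azomethine ylide to an alkyne.

The ylide, atom by atom. C5 carries the cyano group and one hydrogen. C7 is a methylene end, with two hydrogens and the formal minus charge. N8 stands between these two carbons, with the formal plus charge and a methyl group of its own; that methyl is itself no reacting atom, but it is bonded right next to both carbon ends. Now the alkyne. C9 bears an ethoxy group, joined through its oxygen, and C3 bears one hydrogen, which makes C3 the terminal end. So each partner has two distinct ends as drawn: cyano against hydrogens on the ylide, ethoxy against hydrogen on the alkyne.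

Which end meets which can be read from the labels in the product. C5-C3 forms between the cyano-bearing carbon and the terminal alkyne carbon. C7-C9 forms between the methylene and the ethoxy-bearing carbon. Two bonds form, and no pair of atoms joined in the reactants comes apart. C3-C9 is drawn triple in the alkyne and double in the product, with the ethoxy group still on C9 and the hydrogen still on C3. The double bond drawn from N8 to C5 in the ylide is a single bond in the product, and the formal charges at N8 and C7 are gone: N8 is a neutral amine nitrogen that still bears its methyl group.

The product holds one five-membered ring. Going round it: N8, C5, C3, C9, C7, and back to N8. C5 now has four different neighbours, namely hydrogen, the cyano group, N8 and C3, and it is drawn as a stereocentre, the one such centre in the product. C3 lies between the cyano-bearing C5 and the ethoxy-bearing C9. C7 stays a methylene, now between N8 and C9.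

Counted from the complex of the two partners, the energies are electronic, at B3LYP-D3(BJ)/def2-SVP in the gas phase; how far a bond has come is measured by the share made of its change in Wiberg bond order from end to end of the path. This step's barrier is 6.0 kcal/mol and its reaction energy -76.4 kcal/mol. The saddle point has C5-C3 at 2.61 Å (bond order 0.17) and C7-C9 at 2.31 Å (bond order 0.23). At the saddle point the two forming bonds have come 20% of their way on the mean; its class, 123 steps computed alike, has a median of 21%, with eight of ten from 15% to 23%: this step lies inside that span. Halved at the median of their reaction energies, -67.2 kcal/mol, these steps show a median of 19% at the saddle points of the more downhill half and of 22% in the other half: in this class the bonds have come less far at the saddle points of the more downhill steps; this step is of the more downhill half. Three classes, computed alike and ordered by their median reaction energies, each with that median and, behind it, the median of how far the bonds have come at its saddle points: this step's own class, 123 steps: -67.2 kcal/mol, 21%; 195 steps of the kind a rearrangement of an isocyanide to a nitrile: -19.3 kcal/mol, 61%; 382 steps of the kind an azide-tetrazole ring closure: +0.9 kcal/mol, 36%. Within 6 points of the median of this step's class: there lie eight of ten or more of its steps, and so much a next step of the class has to allow for; less far the more downhill that next step is. At the more reliable ωB97M-V/def2-TZVP the median reaction energy for the azide-tetrazole ring closure would be about -5 kcal/mol in place of +0.9 kcal/mol, so over half of the steps counted for it are downhill, not uphill.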